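`CC/[CH:6]=[N+:4](/C)[CH2-:7].CC[C:2]#[C:3]C`

What happens to this ring closure when the ethyl group on C6 is swapped for a vinyl group?

Let us begin with what both reactions share. The alkyne `C[C:3]#[C:2]CC` is the same partner in each, with a methyl group on C3 and an ethyl group on C2. The other partner keeps its methyl group on N4 and its methylene end, C7. The ethyl member is drawn as `CC/[CH:6]=[N+:4](/C)[CH2-:7].CC[C:2]#[C:3]C>>CC[C@H:6]1[N:4](C)[CH2:7][C:2](CC)=[C:3]1C`, and the vinyl member as `C=C/[CH:6]=[N+:4](/C)[CH2-:7].CC[C:2]#[C:3]C>>C=C[C@H:6]1[N:4](C)[CH2:7][C:2](CC)=[C:3]1C`. In both, C6-C3 and C7-C2 form, so a five-membered ring closes that holds N4, C6, C3, C2 and C7.

The one change stands directly on C6, an atom that gains a bond in the reaction. That leaves two questions open. What does the swap do to the barrier? And what happens at each of the two new bonds, the one on the changed atom and the one at the other end of the partner?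

Take the energy question now. Energies are given in electronic energy at ωB97M-V/def2-TZVP//B3LYP-D3(BJ)/def2-SVP in the gas phase and a barrier is counted from the separated molecules, unless something else is named. In the calculation, from the ethyl member to the vinyl member the barrier in electronic energy above the separated molecules at ωB97M-V/def2-TZVP//B3LYP-D3(BJ)/def2-SVP in the gas phase goes down by 1.3 kcal/mol, from 5.0 kcal/mol to 3.7 kcal/mol.

Next come the transition states, one bond at a time. The group stands on C6, and the bond to look at now is C6-C3. The optimised structures have C6-C3 at the transition state of the ethyl member, 2.49 Å, is shorter than that bond at the transition state of the vinyl member, 2.64 Å. Then comes the bond at the other end, where C7-C2 at the transition state of the ethyl member, 2.47 Å, is longer than that bond at the transition state of the vinyl member, 2.29 Å.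

Now read each member on its own. For the ethyl member, C6-C3 at the transition state of the ethyl member, 2.49 Å, and C7-C2, 2.47 Å, are about the same. For the vinyl member, C6-C3 at the transition state of the vinyl member, 2.64 Å, is longer than C7-C2, 2.29 Å.

How far have the bonds come at these points? Bond orders are Wiberg bond orders in the IAO basis, at B3LYP-D3(BJ)/def2-SVP. Computed for the pair, the mean share of their change in bond order that the two forming bonds have made at the transition state of the ethyl member, 20%, and that at the transition state of the vinyl member, 22%, are about the same. Within the ethyl member, at the transition state of the ethyl member, C7-C2 and C6-C3 are about equally far along. As for the place on the path, the transition state is early in both members.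

How evenly do the two bonds change? Here the synchronicity at the transition state of the vinyl member, 0.77, is smaller than that at the transition state of the ethyl member, 0.97.

Where does the step end? For the finished rings, the reaction energy in electronic energy between the separate, relaxed molecules of the two sides at ωB97M-V/def2-TZVP//B3LYP-D3(BJ)/def2-SVP in the gas phase for the vinyl member, -80.3 kcal/mol, is higher than that for the ethyl member, -84.1 kcal/mol.

One more look at the barrier, now with the energies from the geometry's own method: the barrier in electronic energy above the separated molecules at B3LYP-D3(BJ)/def2-SVP in the gas phase for the ethyl member, 1.9 kcal/mol, and that for the vinyl member, 1.0 kcal/mol, are about the same.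

Does the C6-C3 distance at the transition state go along with the barrier here?

In this pair the lower barrier in electronic energy above the separated molecules at ωB97M-V/def2-TZVP//B3LYP-D3(BJ)/def2-SVP in the gas phase goes with the longer C6-C3 distance at the transition state.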